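The question is how high the barrier of this step is and how its number shifts with the level of theory. The step as drawn is `CO[Si](OC)(OC)[C:6]([S:4][CH2:9][CH:1]=[CH2:8])=[CH2:7]>>CO[Si](OC)(OC)[C:6](=[S:4])[CH2:7][CH2:8][CH:1]=[CH2:9]`. On the left, C6 carries the trimethoxysilyl group and S4, and it is double-bonded to the methylene end C7. S4 also carries the allyl chain, bound through C9, and C1 is double-bonded to the methylene end C8. In the drawn product, C6 carries the same silyl group and is double-bonded to S4, and C7 is joined to C8.

C7-C8 forms and S4-C9 breaks. C6-S4 rises to a double bond and C9-C1 rises to a double bond. C7-C6 drops to a single bond and C1-C8 drops to a single bond. The reacting atoms form a ring of six atoms, and the shape of the transition state is a boat. The step drawn here, read from left to right, is a Claisen-type [3,3]-sigmatropic rearrangement of an allyl vinyl or allyl aryl ether, sulfide or amine.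

The forecaster reasoned that a boat path would run noticeably above a chair path. It thought that the long soft bonds of sulfur would ease the boat somewhat. It expected the trimethoxysilyl group on C6 to perturb the barrier only slightly.

For the energy of the step, the forecaster judged the exchange of bonds to be only mildly favourable, since a carbon-sulfur double bond would be weak compared with a carbonyl. It expected the silyl group to add no great stabilisation. It reasoned that the conjugation lost between sulfur and the vinyl group would roughly balance what the thiocarbonyl would gain. The step should therefore run mildly downhill.

Unless the sentence names something else, read every energy as electronic energy at ωB97M-V/def2-TZVP on geometries from B3LYP-D3(BJ)/def2-SVP in the gas phase and every barrier as measured from the reactant at its lowest located minimum. In the calculation the saddle point has a 32.4 kcal/mol barrier above the reactant at its lowest located minimum, in electronic energy at ωB97M-V/def2-TZVP//B3LYP-D3(BJ)/def2-SVP in the gas phase. Turning to the climb, the blind forecast of 33.0 kcal/mol for the barrier in electronic energy above the reactant at its lowest located minimum at ωB97M-V/def2-TZVP//B3LYP-D3(BJ)/def2-SVP in the gas phase came out 0.6 kcal/mol too high, which counts as a hit.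

Now the level of theory: the barrier in electronic energy above the reactant at its lowest located minimum in the gas phase, always with the saddle point and the minima on both sides as optimised at B3LYP-D3(BJ)/def2-SVP, comes to 24.9 kcal/mol at B3LYP-D3(BJ)/def2-SVP, 29.8 kcal/mol at M06-2X/6-311+G(d,p), 31.3 kcal/mol at ωB97X-D/6-311+G(d,p), 31.5 kcal/mol at ωB97X-D/def2-SVP and 32.4 kcal/mol at ωB97M-V/def2-TZVP. Taken singly, set against B3LYP-D3(BJ)/def2-SVP, M06-2X/6-311+G(d,p)//B3LYP-D3(BJ)/def2-SVP raises the barrier, counted from the reactant at its lowest located minimum, by 4.9 kcal/mol; both barriers are in electronic energy in the gas phase. Next, set against B3LYP-D3(BJ)/def2-SVP, ωB97X-D/6-311+G(d,p)//B3LYP-D3(BJ)/def2-SVP raises the barrier, counted from the reactant at its lowest located minimum, by 6.4 kcal/mol; both barriers are in electronic energy in the gas phase. Then, set against B3LYP-D3(BJ)/def2-SVP, ωB97X-D/def2-SVP//B3LYP-D3(BJ)/def2-SVP raises the barrier, counted from the reactant at its lowest located minimum, by 6.6 kcal/mol; both barriers are in electronic energy in the gas phase.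

The path ends at the thiocarbonyl product `C=CCCC(=S)[Si](OC)(OC)OC`. The calculation assigns the step a -2.6 kcal/mol reaction energy between the minima at the two ends of the path, in electronic energy at ωB97M-V/def2-TZVP//B3LYP-D3(BJ)/def2-SVP in the gas phase. The step also carries a -5.2 kcal/mol reaction energy between the minima at the two ends of the path, in electronic energy at B3LYP-D3(BJ)/def2-SVP in the gas phase. It further carries a -1.3 kcal/mol reaction energy between the reactant and the product, each at its lowest located minimum, in electronic energy at ωB97M-V/def2-TZVP//B3LYP-D3(BJ)/def2-SVP in the gas phase. The blind forecast of -7.0 kcal/mol for the reaction energy in electronic energy between the reactant and the product, each at its lowest located minimum at ωB97M-V/def2-TZVP//B3LYP-D3(BJ)/def2-SVP in the gas phase came out 5.7 kcal/mol too low.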